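Which groups sit on or next to the reacting atoms? They can be read off the reaction as drawn, `C[OH:3].[H]/N=[C:8](/C)[CH:7](N)O>>N[CH2:7]O.[H]/N=[C:8](/C)[O:3]C`. A class here gathers steps in which the same bonds change; in this step a carbon-hydrogen bond forms, a carbon-oxygen bond forms, a carbon-carbon bond breaks and a hydrogen-oxygen bond breaks; its fellow members are steps that start from two molecules, from a public data set, recomputed here. Membership goes by the changing bonds and by which of them share an atom, not by what else the molecules bear; the largest member has 10 non-hydrogen atoms.

What are the two molecules? One partner is methanol, `C[OH:3]`, whose O3 carries a methyl group and the hydrogen H3. The other partner, `[H]/N=[C:8](/C)[CH:7](N)O`, has its two reacting carbons joined by C7-C8. C7 is a saturated carbon with four single bonds: it bears an amino group, a hydroxyl group and one hydrogen beside C8. C8 bears a methyl group and a double bond to a nitrogen that carries a hydrogen. Both partners are neutral as drawn, and neither contains a ring.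

Which bonds change, and between which atoms? C7-C8 breaks and O3-H3 breaks, while C7-H3 forms and C8-O3 forms. At the saddle point the reacting atoms C7, C8, O3 and H3 form a ring of four atoms.

What is new in the products? The product `N[CH2:7]O` is aminomethanol: C7 now bears two hydrogens, the former H3 among them, beside its amino and hydroxyl groups. The product `[H]/N=[C:8](/C)[O:3]C` carries O3 on C8 as a methoxy group, next to the methyl group and the double bond to nitrogen.

Counted from the separated molecules: electronic energies, gas phase, geometries from B3LYP-D3(BJ)/def2-SVP throughout. +9.4 kcal/mol: by so much this step's barrier moves from B3LYP-D3(BJ)/def2-SVP, 71.5 kcal/mol, to ωB97M-V/def2-TZVP, 80.9 kcal/mol. Among the 69 steps of its class computed alike the median move is +8.8 kcal/mol; between +6.8 kcal/mol and +10.3 kcal/mol lie eight of ten: this step lies inside that span. Take the barrier at B3LYP-D3(BJ)/def2-SVP of a next step computed alike and add the median of its class; the barrier at ωB97M-V/def2-TZVP should lie within 2.0 kcal/mol of that: it held in eight of ten or more of these steps. This step itself: 71.5 kcal/mol at B3LYP-D3(BJ)/def2-SVP against 80.9 kcal/mol at ωB97M-V/def2-TZVP, 9.4 kcal/mol apart; with the median added 80.3 kcal/mol, 0.6 kcal/mol apart: within the allowance. This step is one of the 69 steps counted.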